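Which bonds have to be made and which broken in `CC(=O)[C:2]#[N+:3][O-:9].c1cncc([C:6]#[CH:8])c1>>CC(=O)[c:2]1[n:3][o:9][c:6](-c2cccnc2)[cH:8]1`? The step drawn here, read from left to right, is a 1,3-dipolar cycloaddition of a nitrile oxide to an alkyne. Two bonds have to be made: C2-C8 forms between the two molecules at one end of the reacting chain, and O9-C6 forms at the other end. None has to be cut right through, because every pair of atoms bonded on the left is still bonded on the right.

What do you have on the left? Take the nitrile oxide, `CC(=O)[C:2]#[N+:3][O-:9]`. Its reacting atoms run C2, N3, O9 in a line of bonds: C2 is triply bonded to N3, and N3 is singly bonded to O9, with a formal plus charge on N3 and a formal minus charge on O9. What else sits there? C2 carries an acetyl group, its carbonyl carbon bonded directly to C2.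

Now the alkyne, `[CH:8]#[C:6]c1cccnc1`. Here C6 and C8 are the triply bonded pair. C8 is the end of the alkyne and carries one hydrogen. C6 carries a pyridine ring, attached at the ring position next but one to the ring nitrogen. At the saddle point the reacting atoms form a ring of five.

And what is new on the right, in `CC(=O)[c:2]1[cH:8][c:6](-c2cccnc2)[o:9][n:3]1`? A five-membered isoxazole ring, closed by the new bonds C2-C8 and O9-C6. In it, C2 bears the acetyl group, C8 its hydrogen and C6 the pyridine ring, and the formal charges are gone.

Barriers from the separated molecules, in electronic energy, in the gas phase, on geometries optimised at B3LYP-D3(BJ)/def2-SVP. +6.2 kcal/mol: by so much this step's barrier moves from B3LYP-D3(BJ)/def2-SVP, 4.4 kcal/mol, to ωB97M-V/def2-TZVP, 10.6 kcal/mol. Over 107 steps of the class, computed alike, that change has a median of +4.4 kcal/mol; its middle eight tenths run from +3.4 kcal/mol to +6.1 kcal/mol: this step lies over the upper end of that span. A next step of this class computed alike: its barrier at B3LYP-D3(BJ)/def2-SVP plus the class's median, give or take 1.7 kcal/mol, is what to expect at ωB97M-V/def2-TZVP: it held in eight of ten or more of these steps. Tried on this step: 8.8 kcal/mol expected, 10.6 kcal/mol found at ωB97M-V/def2-TZVP: off by 1.8 kcal/mol, outside the allowance.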